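`CC(=O)[CH:4]=[N+:5]=[N-:8].FC(F)[C:2]#[CH:6]`

Which bonds have to be made here? You need two, C4-C6 and N8-C2, and you can read them off the reaction as drawn: `CC(=O)[CH:4]=[N+:5]=[N-:8].FC(F)[C:2]#[CH:6]>>CC(=O)[C@H:4]1[N:5]=[N:8][C:2](C(F)F)=[CH:6]1`. As drawn, from left to right, this step is a 1,3-dipolar cycloaddition of a diazo compound to an alkyne. Who are the partners? The diazo compound `CC(=O)[CH:4]=[N+:5]=[N-:8]` has its carbon, C4, bonded to a hydrogen and to an acetyl group. C4 is doubly bonded to N5, which carries a formal positive charge, and the end nitrogen N8 carries a formal negative charge. The alkyne `[CH:6]#[C:2]C(F)F` is terminal: C6 bears a hydrogen, and C2 bears a difluoromethyl group. Is any bond lost outright? None is, as drawn: C4-N5 drops to a single bond, and C6-C2 goes from a triple to a double bond. What do you get? The product `CC(=O)[C@@H:4]1[CH:6]=[C:2](C(F)F)[N:8]=[N:5]1` is a ring of five atoms with no formal charges. C4 bears four different substituents there: its hydrogen, the acetyl group, N5 and C6, and the drawing fixes its configuration.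

No structure was relaxed in a solvent model: each such model acts on the gas-phase geometries as they are; the barriers told here are electronic energies, all at B3LYP-D3(BJ)/def2-SVP; each barrier stands above the separated molecules. This step's barrier stands at 14.0 kcal/mol in a conductor-like polarizable continuum model of acetonitrile and at 12.8 kcal/mol in the SMD (solvation model based on density) continuum model of acetonitrile, a shift of -1.2 kcal/mol with the change of model. Taking the 520 counted steps of the class together, the median shift of the barrier is -0.8 kcal/mol; eight of ten lie between -1.3 kcal/mol and -0.2 kcal/mol; this step belongs to those counted and lies within that span. Where a further step of this class comes in, take 0.8 kcal/mol off its barrier in the conductor-like model of acetonitrile to estimate the one in the SMD model of acetonitrile, the margin being 0.6 kcal/mol, the span's greatest distance from the median; the margin takes up the spread of the shift: how near a continuum model comes to a real solvent is another matter; with 0.6 kcal/mol of margin on 0.8 kcal/mol, eight cases of ten share the sign of the shift, while its size runs from -1.3 kcal/mol to -0.2 kcal/mol. This step's barrier by the rule is 14.0 kcal/mol less 0.8 kcal/mol, which is 13.2 kcal/mol; computed in the SMD model of acetonitrile, the barrier is 12.8 kcal/mol, and that leaves 0.4 kcal/mol, inside the margin; the barrier in the conductor-like model of acetonitrile, left as it is, lies 1.2 kcal/mol from the value computed in the SMD model of acetonitrile.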